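In `C=C/[CH:5]=[N+:1](/C)[CH2-:3].C1CC1[C:9]#[CH:4]>>C=C[C@H:5]1[N:1](C)[CH2:3][C:9](C2CC2)=[CH:4]1` two bonds have to be made, C5-C4 and C3-C9. No sigma bond is broken outright: C5-N1 drops to a single bond, and C4-C9 drops to a double bond.

Where do the groups stand? On the left, C5 carries the vinyl group, N1 carries the methyl group and a formal positive charge, and C3 is a methylene end with a formal negative charge. In the other partner, C9 carries the cyclopropyl group and C4 is the terminal carbon with its hydrogen. On the right, C5, N1, C3, C9 and C4 stand in a ring of five atoms, with the formal charges gone and the vinyl group still on C5. The cyclopropyl ring is drawn unchanged on both sides, now on the ring carbon C9.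

As drawn, from left to right, this step is a 1,3-dipolar cycloaddition of an azomethine ylide to an alkyne.

The saddle point of this step and the minima on both sides were optimised at B3LYP-D3(BJ)/def2-SVP. At the saddle point the reacting atoms form a ring of five atoms. Three questions are open. How high does this saddle point stand? Does the answer depend on the starting point of the count? And what do other levels give on the same structures?

Take the height first. Energies are given in electronic energy at B3LYP-D3(BJ)/def2-SVP in the gas phase and a barrier is counted from the separated molecules, unless something else is named. The calculation gives a 1.1 kcal/mol barrier at B3LYP-D3(BJ)/def2-SVP in the gas phase, in electronic energy, above the separated molecules.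

Now the starting point. The two partners can also meet in a complex, a minimum of its own on the way to the saddle point. For that starting point the computed value is a 7.3 kcal/mol barrier at B3LYP-D3(BJ)/def2-SVP in the gas phase, in electronic energy, above the complex of the two partners. Counted from the complex of the two partners the barrier in electronic energy at B3LYP-D3(BJ)/def2-SVP in the gas phase is 6.2 kcal/mol higher than counted from the separated molecules. The depth of the complex is no sharp number here: in a double-zeta basis close partners borrow each other's basis functions, and that lowers both the complex and the transition state by a few kcal/mol against the separated molecules.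

What separates the two ends of the path? Between them lies a reaction energy of -76.4 kcal/mol at B3LYP-D3(BJ)/def2-SVP in the gas phase, in electronic energy, between the separate, relaxed molecules of the two sides.

The last question takes the levels one at a time, each as a single point on the structures already found. For the saddle point the next single point yields a 2.3 kcal/mol barrier at M06-2X/6-311+G(d,p)//B3LYP-D3(BJ)/def2-SVP in the gas phase, in electronic energy, above the separated molecules. For the two ends of the path it yields a reaction energy of -77.2 kcal/mol at M06-2X/6-311+G(d,p)//B3LYP-D3(BJ)/def2-SVP in the gas phase, in electronic energy, between the separate, relaxed molecules of the two sides. Set against B3LYP-D3(BJ)/def2-SVP, M06-2X/6-311+G(d,p)//B3LYP-D3(BJ)/def2-SVP raises the barrier, counted from the separated molecules, by 1.2 kcal/mol; both barriers are in electronic energy in the gas phase.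

For the saddle point the remaining single point yields a 3.6 kcal/mol barrier at ωB97X-D/6-311+G(d,p)//B3LYP-D3(BJ)/def2-SVP in the gas phase, in electronic energy, above the separated molecules. Its value for the two ends of the path is a reaction energy of -81.6 kcal/mol at ωB97X-D/6-311+G(d,p)//B3LYP-D3(BJ)/def2-SVP in the gas phase, in electronic energy, between the separate, relaxed molecules of the two sides. Set against B3LYP-D3(BJ)/def2-SVP, ωB97X-D/6-311+G(d,p)//B3LYP-D3(BJ)/def2-SVP raises the barrier, counted from the separated molecules, by 2.5 kcal/mol; both barriers are in electronic energy in the gas phase.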